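In `CCC/[CH:4]=[CH:1]/[C:7](C)(C)[S:9][C:3]#[N:6]>>CCC[C@H:4]([CH:1]=[C:7](C)C)[N:6]=[C:3]=[S:9]`, one bond has to be made, N6-C4, and one has to be broken, S9-C7. On the left, S9 stands between the tertiary carbon C7, which carries two methyl groups, and C3 of the cyano group, while C4 bears the propyl chain and is double-bonded to C1. On the right, N6 is bonded to C4, and C3 stands between N6 and S9 with a double bond to each. C1-C4 drops to a single bond and C7-C1 rises to a double bond. C3-S9 rises to a double bond, and N6-C3, triple on the left, is double on the right. The step drawn here, read from left to right, is a [3,3]-sigmatropic rearrangement of an allylic cyanate or thiocyanate to an isocyanate or isothiocyanate.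

At the saddle point the reacting atoms form a ring of six atoms: N6, C3, S9, C7, C1 and C4. That saddle point and the minima on both sides were optimised at B3LYP-D3(BJ)/def2-SVP in the gas phase. Three further levels, B3LYP-D3(BJ)/def2-TZVP, ωB97M-V/def2-TZVP and ωB97X-D/def2-TZVP, are single points on those structures. How far does the number for this one step differ from level to level? What does a new basis set alone do to the barrier, and what does a new functional with a new basis set do? What is the reaction energy at each of these levels?

Unless the sentence names something else, read every energy as electronic energy at B3LYP-D3(BJ)/def2-SVP in the gas phase and every barrier as measured from the reactant at its lowest located minimum.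

With the basis set as the one difference, from B3LYP-D3(BJ)/def2-SVP to B3LYP-D3(BJ)/def2-TZVP//B3LYP-D3(BJ)/def2-SVP the barrier, counted from the reactant at its lowest located minimum, moves by 0.7 kcal/mol: the two values count as about the same; both barriers are in electronic energy in the gas phase. The two remaining levels differ from the geometry's own in functional and in basis set at once. In the calculation, from B3LYP-D3(BJ)/def2-SVP to ωB97M-V/def2-TZVP//B3LYP-D3(BJ)/def2-SVP the barrier, counted from the reactant at its lowest located minimum, rises by 9.1 kcal/mol; both barriers are in electronic energy in the gas phase. For the second of them, from B3LYP-D3(BJ)/def2-SVP to ωB97X-D/def2-TZVP//B3LYP-D3(BJ)/def2-SVP the barrier, counted from the reactant at its lowest located minimum, rises by 8.1 kcal/mol; both barriers are in electronic energy in the gas phase.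

How high is the barrier itself at each level? As computed, keeping the structures of the saddle point and of the minima on both sides as B3LYP-D3(BJ)/def2-SVP gave them, the barrier in electronic energy above the reactant at its lowest located minimum in the gas phase is 13.5 kcal/mol at B3LYP-D3(BJ)/def2-SVP, 14.2 kcal/mol at B3LYP-D3(BJ)/def2-TZVP, 22.6 kcal/mol at ωB97M-V/def2-TZVP and 21.6 kcal/mol at ωB97X-D/def2-TZVP.

Now the reaction energies, in the same order of levels. For the geometry's own level, the calculation gives a reaction energy of -11.8 kcal/mol at B3LYP-D3(BJ)/def2-SVP in the gas phase, in electronic energy, between the reactant and the product, each at its lowest located minimum. With the basis set as the one difference, the value is a reaction energy of -7.8 kcal/mol at B3LYP-D3(BJ)/def2-TZVP//B3LYP-D3(BJ)/def2-SVP in the gas phase, in electronic energy, between the reactant and the product, each at its lowest located minimum. The first of the two remaining levels carries a reaction energy of -4.3 kcal/mol at ωB97M-V/def2-TZVP//B3LYP-D3(BJ)/def2-SVP in the gas phase, in electronic energy, between the reactant and the product, each at its lowest located minimum. The second of them closes the series with a reaction energy of -8.3 kcal/mol at ωB97X-D/def2-TZVP//B3LYP-D3(BJ)/def2-SVP in the gas phase, in electronic energy, between the reactant and the product, each at its lowest located minimum.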